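Which bonds have to be made and which broken in `FC(F)(F)[C:3]#[N+:5][S-:6].C[CH:1]=[O:9]>>C[C@@H:1]1[S:6][N:5]=[C:3](C(F)(F)F)[O:9]1`? C3-O9 and S6-C1 form, and the drawing marks no bond as broken outright. Look closer, though, at the bonds around them. O9-C1 drops to a single bond. C3-N5 is drawn as a triple bond on the left and as a double bond in the product.

Now the neighbours. C3 carries the trifluoromethyl group, and C1 carries a methyl group and a hydrogen. N5 and S6 bear formal charges on the left and none on the right. The product is a five-membered ring.

As drawn, from left to right, this step is a 1,3-dipolar cycloaddition of a nitrile sulfide to a carbonyl group. Partner A is `FC(F)(F)[C:3]#[N+:5][S-:6]`, which bears C3, N5 and S6, and partner B is `C[CH:1]=[O:9]`, which bears C1 and O9.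

You have two molecules and two new bonds, and the questions are open. How long are those bonds at the saddle point? Which of them has come further? What does it cost to reach that point, and where does the step end? Take the geometry now.

By bond order is meant the Wiberg bond order in the IAO basis, by charge the IAO charge, at B3LYP-D3(BJ)/def2-SVP. The optimised saddle point has 1.94 Å for C3-O9 and 2.70 Å for S6-C1 at the transition state. Now look at the other end of the road, which has a C3-O9 distance of 1.35 Å at the product end of the path and an S6-C1 distance of 1.88 Å. Turn to the bond orders: the bond order of C3-O9 at the transition state, 0.31, and that of S6-C1, 0.29, are about the same. How much of the road is that? C3-O9 has made 29% of its change in bond order at the transition state, and S6-C1 has made 31% of its change in bond order. Which bond has come further, then? S6-C1 and C3-O9 are about equally far along at the transition state, with a synchronicity of 0.97 at the transition state. This is an early transition state, and along the path the bonds change in one stage. And the two bonds that lose order on the way? The saddle point has a bond order of 2.21 for C3-N5 at the transition state and a bond order of 1.59 for O9-C1.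

Only now do you need energies. Unless something else is named, an energy here is an electronic energy at ωB97M-V/def2-TZVP on geometries from B3LYP-D3(BJ)/def2-SVP in the gas phase, and a barrier is counted from the complex of the two partners. How high is the climb from the complex? The calculation gives a barrier of 9.9 kcal/mol in electronic energy above the complex of the two partners at ωB97M-V/def2-TZVP//B3LYP-D3(BJ)/def2-SVP in the gas phase.

What goes into a climb like this? Bending each partner into its shape at the saddle point costs energy, and you can read the two bills separately. The electronic distortion energy of partner B at B3LYP-D3(BJ)/def2-SVP in the gas phase, 4.1 kcal/mol, is smaller than that of partner A, 16.5 kcal/mol. The 16.5 kcal/mol of electronic energy to distort partner A, the 4.1 kcal/mol of electronic energy to distort partner B and the electronic interaction energy of -18.6 kcal/mol between them add up to the barrier of 2.0 kcal/mol in electronic energy above the separated molecules at B3LYP-D3(BJ)/def2-SVP in the gas phase.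

And where does the step end? For the whole path you have a reaction energy of -42.4 kcal/mol in electronic energy between the minima at the two ends of the path at ωB97M-V/def2-TZVP//B3LYP-D3(BJ)/def2-SVP in the gas phase.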